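`CC(C)[N:1]=[N+:5]=[N-:7].FC(F)(F)C[C:3]#[CH:9]>>CC(C)[n:1]1[n:5][n:7][cH:9][c:3]1CC(F)(F)F`

`C=C[N:1]=[N+:5]=[N-:7].FC(F)(F)C[C:3]#[CH:9]>>C=C[n:1]1[n:5][n:7][cH:9][c:3]1CC(F)(F)F`

Read from left to right, both reactions drawn here are of one class: each is a 1,3-dipolar cycloaddition of an azide to an alkyne.

One change separates the two drawings: the group on N1 is isopropyl in the isopropyl member and vinyl in the vinyl member, and everything else is identical. In both, the azide is a chain of three nitrogens: N1 carries the group, N5 is the central atom with the formal plus charge, and N7 is the terminal atom with the formal minus charge. The partner in both is the same terminal alkyne. C9 carries a hydrogen; C3 carries a methylene that leads to a trifluoromethyl group. Two bonds form, N1-C3 and N7-C9, and no bond breaks outright. The azide's N5-N7 and the alkyne's triple bond C3-C9 stay in place and end up as bonds of the new ring. The changed group sits directly on a reacting atom: N1 gains a bond to C3. In the isopropyl member N1 is attached to a saturated carbon bearing two methyl groups; in the vinyl member it is attached to one carbon of a carbon-carbon double bond, which takes no part in the drawn change. Each product has a five-membered ring with three nitrogens in a row. Each is a triazole with its group on N1, the fluorinated side chain on the neighbouring C3, and the hydrogen on C9.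

Gaps of 1.0 kcal/mol or less are left uncalled; the zero of both barriers is the separated molecules; the barriers are given in electronic energy, in the gas phase; no structure is optimised anew for either level: the geometries are those of B3LYP-D3(BJ)/def2-SVP.

For the isopropyl member the barrier at M06-2X/def2-TZVP is 21.5 kcal/mol, for the vinyl member it is 22.7 kcal/mol: the isopropyl member has the lower barrier, by 1.2 kcal/mol.

At ωB97M-V/def2-TZVP the barrier is 19.0 kcal/mol for the isopropyl member and 20.2 kcal/mol for the vinyl member; between the two lies a gap of 1.2 kcal/mol, the isopropyl member being the lower.

The barriers move by -2.5 kcal/mol for the isopropyl member and by -2.5 kcal/mol for the vinyl member between M06-2X/def2-TZVP and ωB97M-V/def2-TZVP: taken as the vinyl member's barrier less the isopropyl member's, the gap is +1.2 kcal/mol before the change and after, the same to the tenth.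

For the 420 pairs counted in this class, which 327 reactions make up, a single barrier moves by a median of 2.6 kcal/mol, the gap of a pair by a median of 0.1 kcal/mol, signs left aside; eight of ten gaps stay within 0.3 kcal/mol; among the 229 pairs with a called gap at M06-2X/def2-TZVP the order is the same at ωB97M-V/def2-TZVP for 217, the other way round for none and too close to call for 12; this pair is one of those counted.

As for a further pair of this class, what the gap is at M06-2X/def2-TZVP serves as the estimate at ωB97M-V/def2-TZVP, and eight of ten stay within 0.3 kcal/mol of that; the barriers themselves move at least twice as far: 2.6 kcal/mol in the median against 0.1 kcal/mol; what is counted is what the change of level does to a pair's gap, not the error of either level.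

This pair's gap moves by 0.0 kcal/mol, within the allowance of 0.3 kcal/mol; the pair's order holds: the isopropyl member has the lower barrier at M06-2X/def2-TZVP and at ωB97M-V/def2-TZVP.

How often such an estimate holds was counted on some computed cases of the class; for further cases it may hold less often.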